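How long are the forming and the breaking bond at the saddle point of this step, and how large is the barrier?

The reaction as drawn: `c1cc(-c2c(C)nn([c:6]2[O-:3])-c2nnc(Cl)cc2)ccc1.[CH3:9][Br:5]>>c1cc(ccc1)-c1c(nn(-c2ccc(nn2)Cl)[c:6]1[O:3][CH3:9])C.[Br-:5]`

In kind, the step is a substitution of halide by an aryloxide.

Read the structures. O3-C9 forms and C9-Br5 breaks. In the substrate O3 carries the formal negative charge; in the products Br5 carries it, as bromide. The substrate is built on a five-membered ring with two adjacent nitrogens. One of these nitrogens carries a second ring, six-membered, with a chlorine on it. C6 sits in the first ring, between that nitrogen and a carbon bearing a phenyl group, and O3 hangs on C6. On the other side, C9 is a methyl carbon: three hydrogens and Br5.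

Open questions, then. Do O3, C9 and Br5 line up at the transition state? How long are the two reacting bonds there, and how much of each is present? What is C6-O3, drawn single on both sides, in that structure? Which partner gives electrons?

Geometry comes first: the optimised saddle point has an angle O3-C9-Br5 of 176° at the saddle. For the two reacting bonds, the computation finds O3-C9 of length 1.88 Å and C9-Br5 at 2.52 Å in the transition state. For comparison, the two pictures on either side have C9-Br5 of length 1.95 Å at the path's reactant end and O3-C9 measuring 1.45 Å at the end of the path.

Now for how much of each bond is present. A note for my later self: GFN2-xTB gave both the charges and the Wiberg bond orders. The saddle point carries a bond order of 0.45 for O3-C9 at the transition state and a bond order of 0.43 for C9-Br5. The computed structure also has a bond order of 1.26 for C6-O3.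

On the electrons, the substrate has given up charge at the transition state, and the bromomethane has taken up charge at the saddle point.

The height remains open. For the energy, counting starts at the partners' complex, in gas-phase electronic energy, if nothing else is said. A neural network potential named OrbMol v2 supplied the energies and coordinates. In the calculation this step has a barrier that comes to 20.8 kcal/mol. The barrier belongs to a single starting conformer. The potential approximates ωB97M-V in def2-TZVPD.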